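`c1ccc(/[CH:7]=[CH:1]/[CH2:6][N:2]=[N+:5]=[N-:8])cc1`

Take the bond to be made, N8-C7, and the bond to be broken, N2-C6, and find them both in this reaction: `c1ccc(/[CH:7]=[CH:1]/[CH2:6][N:2]=[N+:5]=[N-:8])cc1>>c1ccc([C@H:7]([N:8]=[N+:5]=[N-:2])[CH:1]=[CH2:6])cc1`. As drawn, from left to right, this step is a [3,3]-sigmatropic shift of an allylic azide (Winstein rearrangement). What do you have on the left? A phenyl ring stands on C7, and C7 carries one hydrogen and a double bond to C1, drawn trans, with the phenyl ring and C6 on opposite sides. C1 carries one hydrogen and is joined to C6, a methylene carbon. C6 holds the azide group through N2. Where are the charges? The azide group is a run of three nitrogens, N2, N5 and N8, with double bonds drawn between them; N5 has the formal plus charge and the end atom N8 the formal minus charge. Now count along the chain from C7: C1, C6, N2, N5, N8. That makes six atoms, and the new bond joins the two ends of that chain, C7 and N8. What happens to the carbons in between? C1-C7 drops to a single bond, and C6-C1 rises to a double bond. N2-C6 breaks. N8-N5 and N5-N2 are drawn as double bonds on both sides of the arrow. What is new on the right? C7 bears the azide group through N8, beside its hydrogen, its phenyl ring and C1, and it is drawn as a stereocentre. C6 is a terminal methylene carbon, and the formal minus charge stands on N2. The phenyl ring appears in no bond that changes. On geometries from B3LYP-D3(BJ)/def2-SVP throughout: electronic energies in the gas phase, with barriers from the reactant at its lowest located minimum. -2.5 kcal/mol: by so much this step's barrier moves from B3LYP-D3(BJ)/def2-SVP, 25.2 kcal/mol, to B3LYP-D3(BJ)/def2-TZVP, 22.7 kcal/mol. For that change the class's median is -2.3 kcal/mol over 54 steps computed alike; eight of ten lie between -2.6 kcal/mol and -1.6 kcal/mol; this step lies inside that span. For a next step of this class computed alike: add the class's median to the barrier at B3LYP-D3(BJ)/def2-SVP and allow for 0.7 kcal/mol: in eight of ten or more of these steps the sum lay that near the barrier at B3LYP-D3(BJ)/def2-TZVP. This step's own sum, 22.9 kcal/mol, misses its barrier at B3LYP-D3(BJ)/def2-TZVP by 0.2 kcal/mol: within the allowance; without the median added the miss is 2.5 kcal/mol; this step is itself among the 54 steps counted.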